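Notes for later: one saddle point, several levels. The structures as drawn: `COC[NH2+:6][BH3-:7].C/[N:9]=[CH:3]/CCC#N>>COC[NH:6][BH2:7].C[NH:9][CH2:3]CCC#N`. On the left, N6 carries a methoxymethyl group, the hydrogen H6 and the boron B7, and B7 carries H7 and two further hydrogens. The drawing puts a formal positive charge on N6 and a formal negative charge on B7. In the partner, N9 carries a methyl group and is double-bonded to C3, and C3 carries one hydrogen and a two-carbon chain ending in a cyano group.

As drawn, from left to right, this step is a transfer of two hydrogens from an amine borane to an imine.

Reading the two sides against each other, H6 moves from N6 to N9 and H7 moves from B7 to C3. H6-N9 and H7-C3 form, H6-N6 and B7-H7 break, and C3-N9 drops to a single bond.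

The saddle point and the minima on both sides were optimised at B3LYP-D3(BJ)/def2-SVP in the gas phase, and every other level below is a single point on those geometries. How high is the barrier at the geometry's own level? How far does that number differ from one level to the next, and what happens to the reaction energy?

Convention for these notes: energies are given in electronic energy at B3LYP-D3(BJ)/def2-SVP in the gas phase and a barrier is counted from the separated molecules, unless something else is named. Starting at the geometry's own level, the calculation finds a barrier that comes to 3.1 kcal/mol in electronic energy above the separated molecules at B3LYP-D3(BJ)/def2-SVP in the gas phase. For the step as a whole there is a reaction energy that comes to -27.7 kcal/mol in electronic energy between the separate, relaxed molecules of the two sides at B3LYP-D3(BJ)/def2-SVP in the gas phase.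

Now one change at a time. Keep the basis set and take the dispersion term away, and the computed step has a barrier that comes to 13.6 kcal/mol in electronic energy above the separated molecules at B3LYP/def2-SVP//B3LYP-D3(BJ)/def2-SVP in the gas phase. Its partner number for the two sides is a reaction energy that comes to -27.3 kcal/mol in electronic energy between the separate, relaxed molecules of the two sides at B3LYP/def2-SVP//B3LYP-D3(BJ)/def2-SVP in the gas phase. At B3LYP-D3(BJ)/def2-SVP, in electronic energy, the D3(BJ) dispersion term lowers the barrier, counted from the separated molecules, by 10.5 kcal/mol.

Next, swap the basis set on that dispersion-free level, which brings a barrier that comes to 16.1 kcal/mol in electronic energy above the separated molecules at B3LYP/6-31G(d)//B3LYP-D3(BJ)/def2-SVP in the gas phase. The two sides stand at a reaction energy that comes to -26.3 kcal/mol in electronic energy between the separate, relaxed molecules of the two sides at B3LYP/6-31G(d)//B3LYP-D3(BJ)/def2-SVP in the gas phase. In electronic energy in the gas phase, the change from B3LYP-D3(BJ)/def2-SVP to B3LYP/6-31G(d)//B3LYP-D3(BJ)/def2-SVP raises the barrier, counted from the separated molecules, by 13.0 kcal/mol.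

Now back to the dispersion term, this time with a new basis set, where the calculation has a barrier that comes to 9.5 kcal/mol in electronic energy above the separated molecules at B3LYP-D3(BJ)/def2-TZVP//B3LYP-D3(BJ)/def2-SVP in the gas phase. Beside it stands a reaction energy that comes to -26.6 kcal/mol in electronic energy between the separate, relaxed molecules of the two sides at B3LYP-D3(BJ)/def2-TZVP//B3LYP-D3(BJ)/def2-SVP in the gas phase. In electronic energy in the gas phase, the change from B3LYP-D3(BJ)/def2-SVP to B3LYP-D3(BJ)/def2-TZVP//B3LYP-D3(BJ)/def2-SVP raises the barrier, counted from the separated molecules, by 6.4 kcal/mol.

Last, a different functional on that same basis set, which gives a barrier that comes to 11.2 kcal/mol in electronic energy above the separated molecules at M06-2X/def2-TZVP//B3LYP-D3(BJ)/def2-SVP in the gas phase. For the two sides there is a reaction energy that comes to -28.6 kcal/mol in electronic energy between the separate, relaxed molecules of the two sides at M06-2X/def2-TZVP//B3LYP-D3(BJ)/def2-SVP in the gas phase. In electronic energy in the gas phase, the change from B3LYP-D3(BJ)/def2-SVP to M06-2X/def2-TZVP//B3LYP-D3(BJ)/def2-SVP raises the barrier, counted from the separated molecules, by 8.1 kcal/mol.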